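Student: Which bonds have to be made and broken in `[CH:9]#[N+:3][O-:4].COC(=O)[C:6](SC)=[CH2:5]>>COC(=O)[C@@:6]1(SC)[CH:9]=[N:3][O:4][CH2:5]1`?

Tutor: Two bonds have to be made: C9-C6, from the nitrile oxide carbon to the substituted alkene carbon, and O4-C5, from the oxygen to the methylene end of the alkene. The step drawn here, read from left to right, is a 1,3-dipolar cycloaddition of a nitrile oxide to an alkene. The nitrile oxide `[CH:9]#[N+:3][O-:4]` carries a hydrogen on C9, a triple bond from C9 to N3 and a single bond from N3 to O4, with a formal positive charge on N3 and a formal negative charge on O4. The alkene `[CH2:5]=[C:6](SC)C(=O)OC` has a double bond from C6 to the methylene carbon C5, and C6 carries a methyl ester group and a methylthio group. The product `COC(=O)[C@@:6]1(SC)[CH:9]=[N:3][O:4][CH2:5]1` is one neutral molecule built on a five-membered ring that holds one oxygen and one nitrogen. No bond is drawn as broken outright. C6-C5 drops to a single bond, and C9-N3 goes from a triple bond to a double bond. The formal charges on N3 and O4 are gone on the product side. C6 now bears four different groups, and the product is drawn as one of its two mirror forms.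

The class is one in which two molecules become one; a reaction energy here is the product side's energy less the reactant side's, taken between the separate, relaxed molecules of the two sides; everything here is at B3LYP-D3(BJ)/def2-SVP in the gas phase, the geometries and harmonic frequencies too; 298.15 K, every species an ideal gas at 1 atm. A correction of +16.5 kcal/mol leads from this step's reaction energy of -38.7 kcal/mol in electronic energy to -22.2 kcal/mol in free energy. By itself the entropy term is +13.2 kcal/mol: of two molecules' translation and rotation only one molecule's is left in the product; beside the entropy term stands +3.3 kcal/mol of zero-point energy and thermal enthalpy. Leaving the class aside and counting all 22,021 computed steps in which two molecules become one, none larger than 28 non-hydrogen atoms, the middle one of the corrections is +18.1 kcal/mol; four in five stay between +16.1 kcal/mol and +19.7 kcal/mol; where no class is known, add 18.1 kcal/mol to the electronic reaction energy and keep a margin of 2.0 kcal/mol. That count is mostly of cycloadditions, though, and a whole class of any kind can lie outside its margin, often at about 15 kcal/mol. Narrowed to this class (1,539 counted steps) the median correction is +17.3 kcal/mol and four in five fall between +15.4 kcal/mol and +18.5 kcal/mol; this step's own correction lies inside that range. Knowing the class sharpens the estimate: add 17.3 kcal/mol to the electronic reaction energy of a further step to reach the one in free energy, margin 1.9 kcal/mol, that range's farthest reach from its median; it is the correction's spread that the margin measures: how accurate the reaction energy is at this level is another matter. The coarser rule, worked on this step, gives -20.6 kcal/mol where the calculation has -22.2 kcal/mol: 1.6 kcal/mol apart, inside the coarser rule's margin of 2.0 kcal/mol. The class's rule on this step: -38.7 kcal/mol plus 17.3 kcal/mol gives -21.4 kcal/mol, 0.8 kcal/mol from the computed -22.2 kcal/mol, inside the class's margin of 1.9 kcal/mol; of the two the class's rule lands nearer.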